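State which bonds change in `O=[S:3]1(=O)[CH2:9][CH:2]=[C:7](C2CC2)[C@@H:5]1c1ccccc1>>O=[S:3]=O.c1ccc(/[CH:5]=[C:7](/C2CC2)[CH:2]=[CH2:9])cc1` and how high its barrier is.

The reactant `O=[S:3]1(=O)[CH2:9][CH:2]=[C:7](C2CC2)[C@@H:5]1c1ccccc1` is a ring of five atoms, S3, C9, C2, C7 and C5, and S3 carries two oxo oxygens as a sulfonyl group. C5 stands next to sulfur and bears a phenyl group and one hydrogen; it is the stereocentre of the ring. C9 stands on the other side of sulfur and is a methylene carbon with hydrogens and no other group. C7 bears a cyclopropyl group and is bonded to C5, while C2 bears one hydrogen and is bonded to C9. The one ring double bond is C2-C7. The two sulfur neighbours carry different groups.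

Across the arrow, sulfur leaves with both its oxygens as `O=[S:3]=O`, and the four ring carbons stay linked in one open chain, the diene `[CH2:9]=[CH:2]/[C:7](=[CH:5]\c1ccccc1)C1CC1`. C9-S3 breaks and C5-S3 breaks, both in the same step. C9-C2 rises to a double bond. C7-C5 rises to a double bond. C2-C7 drops to a single bond. No bond forms between atoms that were apart in the reactant: every carbon-carbon link of the chain already stands in the ring. C5 and C9, the two carbons that part from sulfur, become the two ends of the diene. The phenyl group stands on the diene end at C5, the cyclopropyl group stands on an inner carbon at C7, and C9 becomes a terminal methylene. C5 is no longer a stereocentre, and the diene as drawn has its phenyl group trans to the cyclopropyl group across C7-C5. What remains is the height of the barrier on the way from ring to chain.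

Energies are electronic, at B3LYP-D3(BJ)/def2-SVP; the barrier is counted from the minimum at the reactant end of the path; each number in a solvent rests on single points at the gas-phase geometries and is set against the gas phase; 0.5 kcal/mol or less counts as about the same. For this step the calculation finds a barrier of 20.8 kcal/mol in the gas phase. Acetonitrile raises the barrier by 1.7 kcal/mol in the conductor-like model and raises it by 1.8 kcal/mol in SMD. Toluene raises the barrier by 1.0 kcal/mol in the conductor-like model and raises it by 0.8 kcal/mol in SMD. Acetonitrile leaves the barrier 0.7 kcal/mol above where toluene leaves it, both in the conductor-like model. Charges are IAO charges. The labelled atoms are S3, C9, C2, C7 and C5 as drawn: C9-S3 and C5-S3 break, C9-C2 and C7-C5 rise to double bonds, and C2-C7 drops to a single bond. The labelled atoms bear 0.62 e less charge, whatever its sign, at the transition state than at the reactant end of the path. Of every 100 steps computed alike whose labelled atoms bear over 0.10 e less charge, signs aside, at the transition state, acetonitrile in the conductor-like model lowers the barrier in 31, leaves it about the same in 36 and raises it in 33: this step is one of the 33 with the higher barrier; in SMD acetonitrile raises this step's barrier. B3LYP-D3(BJ)/def2-SVP puts this step's gas-phase barrier too low: on the same geometries ωB97M-V/def2-TZVP gives 35.7 kcal/mol.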